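`CC(=O)O[C:3]([CH:9]=[CH2:8])=[CH2:5].O=C/[CH:1]=[CH:2]/Cl`

Two new bonds have to be made: C8-C1 forms and C5-C2 forms. They join the two ends of the diene `[CH2:8]=[CH:9][C:3](=[CH2:5])OC(C)=O` to the two alkene carbons of `O=C/[CH:1]=[CH:2]/Cl`. Nothing breaks outright. In the drawn structures C8-C9 drops to a single bond, C3-C5 drops to a single bond, C1-C2 drops to a single bond, and C9-C3 rises to a double bond.

What comes out of this? C8 and C5 are linked through C9 and C3, and C1 is joined to C2, so a ring closes. The product is `CC(=O)O[C:3]1=[CH:9][CH2:8][C@@H:1](C=O)[C@H:2](Cl)[CH2:5]1`, with the acetoxy group on C3, the aldehyde group on C1 and chlorine on C2.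

What does the saddle point look like? The reacting atoms form a ring of six atoms there, with the diene s-cis and the approach exo. This geometry, like the minima on both sides of it, was optimised at B3LYP-D3(BJ)/def2-SVP in the gas phase; every other level is a single point on those structures.

How high is the climb, and how does its value depend on the level named beside it? A convention comes before any energy: barriers are counted from the separated molecules; unless something else is named they are given in electronic energy, in the gas phase, at B3LYP-D3(BJ)/def2-SVP. At the geometry's own level the calculation gives a barrier in electronic energy above the separated molecules at B3LYP-D3(BJ)/def2-SVP in the gas phase that comes to 9.9 kcal/mol.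

What do the other levels give for the same climb? Without the added correction term the result is a barrier in electronic energy above the separated molecules at B3LYP/def2-SVP//B3LYP-D3(BJ)/def2-SVP in the gas phase that comes to 20.2 kcal/mol. The next level in line yields a barrier in electronic energy above the separated molecules at M06-2X/6-31G(d)//B3LYP-D3(BJ)/def2-SVP in the gas phase that comes to 13.2 kcal/mol. With the remaining basis set the single points arrive at a barrier in electronic energy above the separated molecules at M06-2X/def2-TZVP//B3LYP-D3(BJ)/def2-SVP in the gas phase that comes to 17.0 kcal/mol.

How is the product placed against the separate reactants? The optimised structures show a -46.3 kcal/mol reaction energy in electronic energy between the separate, relaxed molecules of the two sides at B3LYP-D3(BJ)/def2-SVP in the gas phase. The single points return a -38.0 kcal/mol reaction energy in electronic energy between the separate, relaxed molecules of the two sides at B3LYP/def2-SVP//B3LYP-D3(BJ)/def2-SVP in the gas phase. Next stands a -52.8 kcal/mol reaction energy in electronic energy between the separate, relaxed molecules of the two sides at M06-2X/6-31G(d)//B3LYP-D3(BJ)/def2-SVP in the gas phase. The list of levels closes with a -46.0 kcal/mol reaction energy in electronic energy between the separate, relaxed molecules of the two sides at M06-2X/def2-TZVP//B3LYP-D3(BJ)/def2-SVP in the gas phase.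

How does each barrier stand against that of the geometry's own level? Set against B3LYP-D3(BJ)/def2-SVP, B3LYP/def2-SVP//B3LYP-D3(BJ)/def2-SVP raises the barrier, counted from the separated molecules, by 10.4 kcal/mol, both in electronic energy in the gas phase. Set against B3LYP-D3(BJ)/def2-SVP, M06-2X/6-31G(d)//B3LYP-D3(BJ)/def2-SVP raises the barrier, counted from the separated molecules, by 3.3 kcal/mol, both in electronic energy in the gas phase. Set against B3LYP-D3(BJ)/def2-SVP, M06-2X/def2-TZVP//B3LYP-D3(BJ)/def2-SVP raises the barrier, counted from the separated molecules, by 7.2 kcal/mol, both in electronic energy in the gas phase.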